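`ON=[C:3]=[CH:4][OH:2]`

Student: How high is the barrier of this hydrogen shift, and how does the number move when the level of theory changes?

Tutor: Look at the ring of three atoms in which the bonds change at the saddle point: C3, C4 and H4. In the reactant `ON=[C:3]=[CH:4][OH:2]` the hydrogen H4 is bonded to C4, the carbon that also carries the hydroxyl oxygen O2. C3 is the central carbon of the cumulated chain, bonded to C4 on one side and to the nitrogen on the other, and it carries no hydrogen. In the product `[H]/[O+:2]=[C-:4]\[CH:3]=N\O` the hydrogen is bonded to C3. So the C4-H4 bond breaks and the C3-H4 bond forms, and the hydrogen moves from one carbon to its direct neighbour. In the product as drawn, C4 has a formal negative charge and O2 a formal positive charge, while the oxime end of the molecule keeps its atoms and its hydroxyl group.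

The saddle point and the minima on both sides of it were optimised at B3LYP-D3(BJ)/def2-SVP, and every other level is a single point on those geometries. What stays open are two questions. How high is the climb at each level? By how much does each of the other levels move it against the geometry's own? One convention is needed for that: energies are given in electronic energy at B3LYP-D3(BJ)/def2-SVP in the gas phase, unless something else is named, and a barrier is counted from the minimum at the reactant end of the path.

For the hydrogen shift from C4 to C3, the calculation gives a barrier of 60.7 kcal/mol in electronic energy above the minimum at the reactant end of the path at B3LYP-D3(BJ)/def2-SVP in the gas phase. The same functional with its dispersion term left away gives a barrier of 60.8 kcal/mol in electronic energy above the minimum at the reactant end of the path at B3LYP/def2-SVP//B3LYP-D3(BJ)/def2-SVP in the gas phase. Next in the row of functionals, the calculation gives a barrier of 62.2 kcal/mol in electronic energy above the minimum at the reactant end of the path at M06-2X/def2-TZVP//B3LYP-D3(BJ)/def2-SVP in the gas phase. The remaining functional gives a barrier of 60.8 kcal/mol in electronic energy above the minimum at the reactant end of the path at ωB97M-V/def2-TZVP//B3LYP-D3(BJ)/def2-SVP in the gas phase.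

Now the energy of the product side. At the geometry's own level the calculation gives a reaction energy of 29.6 kcal/mol in electronic energy between the minima at the two ends of the path at B3LYP-D3(BJ)/def2-SVP in the gas phase. Then comes a reaction energy of 29.8 kcal/mol in electronic energy between the minima at the two ends of the path at B3LYP/def2-SVP//B3LYP-D3(BJ)/def2-SVP in the gas phase. The calculation also gives a reaction energy of 30.8 kcal/mol in electronic energy between the minima at the two ends of the path at M06-2X/def2-TZVP//B3LYP-D3(BJ)/def2-SVP in the gas phase. The list closes with a reaction energy of 27.6 kcal/mol in electronic energy between the minima at the two ends of the path at ωB97M-V/def2-TZVP//B3LYP-D3(BJ)/def2-SVP in the gas phase.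

Now the shifts of the climb, in the same order of levels. Going from B3LYP-D3(BJ)/def2-SVP to B3LYP/def2-SVP//B3LYP-D3(BJ)/def2-SVP, in electronic energy in the gas phase, moves the barrier, counted from the minimum at the reactant end of the path, by 0.1 kcal/mol, which counts as about the same. Going from B3LYP-D3(BJ)/def2-SVP to M06-2X/def2-TZVP//B3LYP-D3(BJ)/def2-SVP, in electronic energy in the gas phase, raises the barrier, counted from the minimum at the reactant end of the path, by 1.4 kcal/mol. Going from B3LYP-D3(BJ)/def2-SVP to ωB97M-V/def2-TZVP//B3LYP-D3(BJ)/def2-SVP, in electronic energy in the gas phase, moves the barrier, counted from the minimum at the reactant end of the path, by 0.0 kcal/mol, which counts as about the same.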